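Look at `C[O:9][CH:8]1N[NH:4][C:1]1(C)C>>C[O:9][C:1](C)(C)[CH:8]1N[NH:4]1` and ask yourself which of C8-N4, C1-O9, C8-O9 and C1-N4 have to be made and which have to be broken. The bonds that change in this step: a carbon-nitrogen bond forms, a carbon-oxygen bond forms, a carbon-nitrogen bond breaks and a carbon-oxygen bond breaks; the members of its class, steps that start from one molecule, drawn from two public data sets and recomputed here, share this pattern. Of a structure only the changing bonds, and which of them have an atom in common, decide on membership; 10 non-hydrogen atoms is the largest member's size.

What is the reactant, then? You have a saturated four-membered ring of two carbons and two nitrogens, with the two nitrogens bonded to each other and the two carbons bonded to each other. What sits on the reacting atoms? C1 carries two methyl groups and is bonded to N4 in the ring. C8 carries one hydrogen and the oxygen O9 of a methoxy group, and its ring nitrogen is the unlabelled one. N4 and the unlabelled nitrogen each bear one hydrogen. Where do the four changes fall? At C8, C8-O9 breaks and C8-N4 forms. At C1, C1-N4 breaks and C1-O9 forms. At the saddle point, C1, N4, C8 and O9 form a ring of four atoms. And what is new in the product? You now have a three-membered ring of C8 and the two nitrogens, and outside it C1 bears the methoxy oxygen O9 and two methyl groups.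

Geometries from B3LYP-D3(BJ)/def2-SVP; on them electronic energies in the gas phase, barriers from the minimum at the reactant end of the path. At B3LYP-D3(BJ)/def2-SVP this step's barrier is 78.7 kcal/mol, at ωB97M-V/def2-TZVP 84.2 kcal/mol: a move by +5.5 kcal/mol. The class's own record, 107 steps computed alike: a median move of +1.4 kcal/mol, eight of ten from -1.9 kcal/mol to +6.9 kcal/mol: this step lies inside that span. Here the allowance outweighs the class's median move, +1.4 kcal/mol; the barrier at ωB97M-V/def2-TZVP of a next step computed alike is estimated by its barrier at B3LYP-D3(BJ)/def2-SVP with the class's median added, give or take 5.5 kcal/mol: in the class itself that held for eight of ten or more of the steps. For this step the sum of 78.7 kcal/mol and the median is 80.1 kcal/mol; the barrier at ωB97M-V/def2-TZVP is 84.2 kcal/mol, 4.1 kcal/mol away, within the allowance; without the median the distance is 5.5 kcal/mol. The 107 steps counted include this step.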